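Can you walk me through what this step joins and what it undoes, atom by atom, and what margin a number for it carries?

Gladly. Start from the reaction as drawn, `Br[C:9]([CH:7]=[CH2:3])=[CH2:5].COC(=O)[CH:8]=[O:1]>>COC(=O)[C@@H:8]1[CH2:3][CH:7]=[C:9](Br)[CH2:5][O:1]1`. The step drawn here, read from left to right, is a hetero-Diels-Alder reaction of a diene with a heterodienophile.

The diene `Br[C:9]([CH:7]=[CH2:3])=[CH2:5]` has methylene ends at C3 and C5 and a bromine on the inner carbon C9, next to C5; its other inner carbon, C7, carries one hydrogen. The heterodienophile `COC(=O)[CH:8]=[O:1]` has its double bond between C8 and O1, and C8 carries one hydrogen and a methoxycarbonyl group, the ester group of this molecule. On the product side stands one molecule, `COC(=O)[C@@H:8]1[CH2:3][CH:7]=[C:9](Br)[CH2:5][O:1]1`, with a six-membered ring that reads O1, C8, C3, C7, C9, C5 as you walk round it. Two bonds are new there. C3-C8 forms between one methylene end of the diene and the carbon with the ester group, and C5-O1 forms between the other methylene end and the oxygen. Of the drawn double bonds, C3-C7 drops to a single bond, C9-C5 drops to a single bond, and C8-O1 drops to a single bond. C7-C9 rises to a double bond. The drawing gives C8 in the product a fixed configuration.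

By reaction energy is meant the difference between the separate, relaxed molecules of the two sides; the comparison is of electronic energies in the gas phase; only the level of the energy changes: the geometries are those of B3LYP-D3(BJ)/def2-SVP. For this step the calculation gives a reaction energy of -33.6 kcal/mol at B3LYP-D3(BJ)/def2-SVP and of -26.2 kcal/mol at B3LYP-D3(BJ)/def2-TZVP, a shift of +7.4 kcal/mol. For this class (648 counted steps), the same change of level shifts the reaction energy by +6.6 kcal/mol in the median, by +4.2 kcal/mol to +7.8 kcal/mol in eight of ten; this step is among those counted and lies inside that span. Given a further step of the class, the reaction energy at B3LYP-D3(BJ)/def2-TZVP is estimated as the one at B3LYP-D3(BJ)/def2-SVP plus 6.6 kcal/mol, give or take 2.4 kcal/mol (how far the span above reaches from its median); such a margin covers the move from one level to the other and says nothing of the error left at the second. For this step the rule yields -33.6 kcal/mol plus 6.6 kcal/mol, that is -27.0 kcal/mol, where B3LYP-D3(BJ)/def2-TZVP gives -26.2 kcal/mol; 0.8 kcal/mol apart, inside the margin. With the geometries unchanged, a better level, ωB97M-V/def2-TZVP, gives this step a reaction energy of -33.5 kcal/mol.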